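Start with the ring of atoms in which the bonds change: at the saddle point six reacting atoms form it, and they belong to this reaction, `[H]/[N:1]=[CH:5]/CN[CH:7]([OH:3])[CH:2]=C>>C=[CH:2][CH:5](CN[CH:7]=[O:3])[NH2:1]`. A carbon-carbon bond forms, a hydrogen-nitrogen bond forms, a carbon-carbon bond breaks, a hydrogen-oxygen bond breaks, a carbon-oxygen single bond becomes a double bond and a carbon-nitrogen double bond becomes a single bond: this step and the other members of its class, steps that start from one molecule, taken from a public data set and computed anew, share this pattern of bonds. In the steps of one class the same bonds change and the same ones share an atom; the members have at most 10 non-hydrogen atoms.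

What is the reactant? It is one open chain of eight non-hydrogen atoms. At one end stands an imine, the double bond C5-N1, with one hydrogen on N1. C5 bears one hydrogen and a methylene group, and that methylene group is joined to an amine nitrogen with one hydrogen of its own. The same nitrogen is bonded to C7. C7 carries a hydrogen, the hydroxyl oxygen O3 with its hydrogen H3, and a vinyl group, attached through C2. Which atoms make up the ring at the saddle point? In turn they are C5, C2, C7, O3, H3 and N1. Which bonds change along it? C5-C2 forms and C7-C2 breaks. N1-H3 forms and O3-H3 breaks. C7-O3 rises to a double bond, and C5-N1 drops to a single bond. And what is new in the product, again an open chain? C5 now bears the vinyl group and an amino group, with H3 as one of the two hydrogens on N1. C7 is now a formyl carbon, with O3 as its carbonyl oxygen.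

B3LYP-D3(BJ)/def2-SVP for energies, geometries and harmonic frequencies alike, an ideal gas at 298.15 K and 1 atm; in this class one molecule passes through the saddle point, and barriers count from the minimum at the reactant end of the path. To reach a free energy of activation the electronic barrier is corrected for zero-point energy, for thermal enthalpy and, through minus the temperature times its change, for entropy. This step has an electronic barrier of 43.5 kcal/mol; in free energy it stands at 42.3 kcal/mol: a correction of -1.2 kcal/mol. The class is counted over 30 steps: their median correction is -2.8 kcal/mol, and four in five of them fall between -4.2 kcal/mol and -1.8 kcal/mol; the step told here lies over that range. A margin of 1.4 kcal/mol around the electronic barrier less 2.8 kcal/mol took in at least four in five of these steps: keep it for a further step. 43.5 kcal/mol less 2.8 kcal/mol leaves 40.7 kcal/mol; computed: 42.3 kcal/mol; the gap, 1.6 kcal/mol, lies outside the margin.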